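`C[N+:2]([B-:3](F)(F)[CH2:9][C:1](C1CCC1)=[CH2:8])=[CH2:4]`

Let us walk round the ring on the board: C4, N2, B3, C9, C1, C8 and back to C4, six atoms in all. We write the step out in full: `C[N+:2]([B-:3](F)(F)[CH2:9][C:1](C1CCC1)=[CH2:8])=[CH2:4]>>C[N:2]([B:3](F)F)[CH2:4][CH2:8][C:1](C1CCC1)=[CH2:9]`.

As drawn, from left to right, this step is a transfer of the allyl group from boron to the imine carbon within the adduct of an allylborane with an imine, over a ring of six, giving an aminoborane.

Now we read the left side slowly. N2 carries a positive formal charge, a methyl group and a double bond to C4, and C4 is a methylene end. B3 carries a negative formal charge, two fluorines and the methylene carbon C9. C9 is joined to C1, and C1 holds a double bond to C8, the other methylene end. A ring of four carbons hangs on C1 and stands unchanged on both sides of the drawing.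

Now the right side. C8-C4 forms and C9-B3 breaks. C1-C9 rises to a double bond, while C8-C1 drops to a single bond. N2-C4 drops to a single bond as well, and both formal charges are gone. At the saddle point the six reacting atoms lie roughly as in the chair form of cyclohexane.

So we have one saddle point and a simple-sounding set of questions. How high does it stand above the reactant? When we say "the barrier", which number do we mean? What happens to that number as we go from one kind of energy to the next?

At the head of the board we write the setting, unless another is named: electronic energy, ωB97M-V/def2-TZVP//B3LYP-D3(BJ)/def2-SVP, the gas phase, with a barrier measured from the reactant at its lowest located minimum. For the bare saddle point, the calculation finds a barrier that comes to 7.1 kcal/mol above the reactant at its lowest located minimum, in electronic energy at ωB97M-V/def2-TZVP//B3LYP-D3(BJ)/def2-SVP in the gas phase.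

Next on the board goes a barrier that comes to 7.3 kcal/mol above the reactant at its lowest located minimum, in electronic energy with zero-point energy at ωB97M-V/def2-TZVP//B3LYP-D3(BJ)/def2-SVP in the gas phase. Beside it we write a barrier that comes to 6.6 kcal/mol above the reactant at its lowest located minimum, in enthalpy at ωB97M-V/def2-TZVP//B3LYP-D3(BJ)/def2-SVP in the gas phase. Then we reach a barrier that comes to 8.4 kcal/mol above the reactant at its lowest located minimum, in free energy (harmonic, 1 atm) at ωB97M-V/def2-TZVP//B3LYP-D3(BJ)/def2-SVP in the gas phase.

What about the soft vibrations? The treatment of low modes after Grimme gives each vibration an entropy between that of a harmonic oscillator and that of a free rotor, closer to the rotor the softer the vibration, and it keeps zero-point energy and enthalpy harmonic. With that treatment we write down a barrier that comes to 8.1 kcal/mol above the reactant at its lowest located minimum, in free energy (low modes after Grimme, 1 atm) at ωB97M-V/def2-TZVP//B3LYP-D3(BJ)/def2-SVP in the gas phase.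

One variation remains, the standard state. The harmonic treatment now gives a barrier that comes to 8.4 kcal/mol above the reactant at its lowest located minimum, in free energy (harmonic, 1 M) at ωB97M-V/def2-TZVP//B3LYP-D3(BJ)/def2-SVP in the gas phase. The treatment after Grimme gives a barrier that comes to 8.1 kcal/mol above the reactant at its lowest located minimum, in free energy (low modes after Grimme, 1 M) at ωB97M-V/def2-TZVP//B3LYP-D3(BJ)/def2-SVP in the gas phase.

Where does the step lead? The geometry level gives a reaction energy of -23.7 kcal/mol between the minima at the two ends of the path, in electronic energy at B3LYP-D3(BJ)/def2-SVP in the gas phase. Our home setting gives a reaction energy of -24.7 kcal/mol between the minima at the two ends of the path, in electronic energy at ωB97M-V/def2-TZVP//B3LYP-D3(BJ)/def2-SVP in the gas phase.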